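Two bonds have to be made in `C[C:4]#[N+:5][S-:1].CC[CH:3]=[C:9](C)C>>CC[C@@H:3]1[S:1][N:5]=[C:4](C)[C:9]1(C)C`: C4-C9 and S1-C3. No bond breaks outright. Two drawn multiple bonds change instead: C4-N5, a triple bond in the reactant, is a double bond in the product, and C9-C3, a double bond in the reactant, drops to a single bond. One partner is the nitrile sulfide `C[C:4]#[N+:5][S-:1]`, whose reacting chain runs C4, N5, S1, with a methyl group on C4, a formal positive charge on N5 and a formal negative charge on S1. The other partner is the alkene `CC[CH:3]=[C:9](C)C`, in which C3 carries an ethyl group and a hydrogen and C9 carries two methyl groups. The two ends of the chain take up the new bonds, C4 on C9 and S1 on C3, while N5 stays bonded to C4 and S1 and receives no new neighbour. Counted atom by atom, C4 has two neighbours in the reactant and three in the product, C9 and C3 each go from three to four, S1 goes from one to two, and N5 has two on both sides. No hydrogen changes its atom, and the methyl and ethyl groups pass through unchanged. The product is a five-membered ring running S1, N5, C4, C9, C3 and back to S1, with no formal charge drawn on any atom. The orientation is fixed by the drawing: the sulfur end sits on C3, the carbon with the ethyl group, and the carbon end sits on C9, which now has four carbon neighbours. C3 is a stereocentre in the product, drawn as one configuration and carrying the ethyl group, a hydrogen, S1 and C9. In the ring, C3 and C9 carry single bonds alone, and the one double bond joins C4 to N5. Energies are electronic, at B3LYP-D3(BJ)/def2-SVP; the barrier is counted from the complex of the two partners; each number in a solvent rests on single points at the gas-phase geometries and is set against the gas phase; 0.5 kcal/mol or less counts as about the same. The calculation gives a barrier of 14.9 kcal/mol in the gas phase. In the conductor-like model acetonitrile raises the barrier by 2.3 kcal/mol and toluene raises it by 1.2 kcal/mol. In SMD acetonitrile raises the barrier by 2.7 kcal/mol and toluene raises it by 1.9 kcal/mol. For toluene SMD leaves the barrier 0.7 kcal/mol above the conductor-like model's, the larger of the two gaps between the models. By charge is meant the IAO charge. The labelled atoms are S1, N5 and C4 of the nitrile sulfide and C3 and C9 of the alkene; at them C4-C9 and S1-C3 form, C4-N5 goes from a triple to a double bond, and C9-C3 drops to a single bond. Signs aside, the labelled atoms bear about as much charge at the transition state as at the reactant end of the path. In every 100 steps computed alike whose labelled atoms bear about as much charge, signs aside, at the transition state, acetonitrile in the conductor-like model lowers the barrier in 47, raises it in 18 and leaves it about the same in 35: this step belongs to the 18 with the higher barrier; in SMD acetonitrile raises this step's barrier.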